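Which number is meant when someone quotes "the barrier" of this boron shift?

Look first at what is drawn: `CO[B:3](OC)[C:7](C)(C)[C:1](C#N)=[O:6]>>CO[B:3](OC)[O:6][C:1](C#N)=[C:7](C)C`. B3 carries two methoxy groups and is bonded to C7. C7 carries two methyl groups and is joined to C1, and C1 bears a cyano group and the carbonyl oxygen O6. Across the arrow, B3-O6 forms, B3-C7 breaks, C7-C1 rises to a double bond and C1-O6 drops to a single bond.

As drawn, from left to right, this step is a 1,3-shift of boron from carbon to oxygen in an alpha-boryl ketone.

Before any calculation, the forecaster reasoned that boron would rather be bound to oxygen than to carbon. It argued that lone-pair donation into the empty boron orbital should strengthen the new boron-oxygen bond further. The forecaster thought that turning the quaternary C7 into a planar alkene carbon should make the shift easier. The new alkene was expected to conjugate with the cyano group. The forecaster pictured a four-membered cycle with B3 bound to both C7 and O6. It expected that geometry to cost energy, but it judged the shift accessible. The forecaster concluded that the product should lie clearly below the reactant.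

Now we need a height, and a height needs a convention: unless something else is named, an energy here is an electronic energy at ωB97M-V/def2-TZVP on geometries from B3LYP-D3(BJ)/def2-SVP in the gas phase and a barrier is counted from the reactant at its lowest located minimum. Starting from the bare electronic energy, the step has a barrier that comes to 30.7 kcal/mol in electronic energy above the reactant at its lowest located minimum at ωB97M-V/def2-TZVP//B3LYP-D3(BJ)/def2-SVP in the gas phase. The blind forecast of 17.0 kcal/mol for the barrier in electronic energy above the reactant at its lowest located minimum at ωB97M-V/def2-TZVP//B3LYP-D3(BJ)/def2-SVP in the gas phase proved 13.7 kcal/mol too low.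

Now go through the kinds of energy, one at a time. Zero-point energy comes first, with a barrier that comes to 29.2 kcal/mol in electronic energy with zero-point energy above the reactant at its lowest located minimum at ωB97M-V/def2-TZVP//B3LYP-D3(BJ)/def2-SVP in the gas phase. Enthalpy brings a barrier that comes to 28.9 kcal/mol in enthalpy above the reactant at its lowest located minimum at ωB97M-V/def2-TZVP//B3LYP-D3(BJ)/def2-SVP in the gas phase. Free energy then gives a barrier that comes to 29.6 kcal/mol in free energy (harmonic, 1 atm) above the reactant at its lowest located minimum at ωB97M-V/def2-TZVP//B3LYP-D3(BJ)/def2-SVP in the gas phase. With the low modes treated after Grimme, the step shows a barrier that comes to 29.4 kcal/mol in free energy (low modes after Grimme, 1 atm) above the reactant at its lowest located minimum at ωB97M-V/def2-TZVP//B3LYP-D3(BJ)/def2-SVP in the gas phase.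

The standard state of a free energy for dissolved molecules is a fixed molar concentration, taken in place of a fixed gas pressure. On that state the harmonic treatment gives a barrier that comes to 29.6 kcal/mol in free energy (harmonic, 1 M) above the reactant at its lowest located minimum at ωB97M-V/def2-TZVP//B3LYP-D3(BJ)/def2-SVP in the gas phase. The Grimme treatment on the same state gives a barrier that comes to 29.4 kcal/mol in free energy (low modes after Grimme, 1 M) above the reactant at its lowest located minimum at ωB97M-V/def2-TZVP//B3LYP-D3(BJ)/def2-SVP in the gas phase.

So far every count began at the reactant at its lowest located minimum. The minimum at the reactant end of the path is a starting point of its own, and from it the calculation reports a barrier that comes to 29.6 kcal/mol in electronic energy above the minimum at the reactant end of the path at ωB97M-V/def2-TZVP//B3LYP-D3(BJ)/def2-SVP in the gas phase.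

Last comes where the step leads, the product `COB(OC)OC(C#N)=C(C)C`. The path shows a reaction energy that comes to -23.2 kcal/mol in electronic energy between the minima at the two ends of the path at B3LYP-D3(BJ)/def2-SVP in the gas phase. It also shows a reaction energy that comes to -21.1 kcal/mol in electronic energy between the minima at the two ends of the path at ωB97M-V/def2-TZVP//B3LYP-D3(BJ)/def2-SVP in the gas phase. The step has a reaction energy that comes to -23.5 kcal/mol in electronic energy between the reactant and the product, each at its lowest located minimum at ωB97M-V/def2-TZVP//B3LYP-D3(BJ)/def2-SVP in the gas phase. The blind forecast of -25.0 kcal/mol for the reaction energy in electronic energy between the reactant and the product, each at its lowest located minimum at ωB97M-V/def2-TZVP//B3LYP-D3(BJ)/def2-SVP in the gas phase proved 1.5 kcal/mol too low, which counts as a hit.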